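You want the bonds that have to be made and broken in `C[Se@@:7](=[O:3])[CH2:8][CH2:9]c1ccc(C#N)cc1>>C[Se:7][OH:3].N#Cc1ccc([CH:9]=[CH2:8])cc1`: which are they? The step drawn here, read from left to right, is a selenoxide syn elimination. As drawn, H9-O3 forms, while H9-C9 and C8-Se7 break, and C9-C8 rises to a double bond. What does the reactant look like around these atoms? It is a selenoxide: Se7 carries a methyl group, a double bond to O3 and the chain carbon C8, and it is drawn as a stereocentre. C8 is a methylene joined to C9. C9 holds H9, another hydrogen and a benzene ring with a cyano group para to the chain. Where does H9 go? It passes from C9 to O3. And what comes apart? Two molecules stand on the right. In one, Se7 holds the methyl group and a single bond to O3, and O3 carries the former H9. The other is para-cyanostyrene, in which C8 is the terminal methylene of the vinyl group and C9 bears the ring and one hydrogen.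

The level is B3LYP-D3(BJ)/def2-SVP throughout, and the kind of energy is electronic; a solvent model enters by single points alone, on the geometries optimised in the gas phase; as its zero a barrier has the reactant at its lowest located minimum. This step has a barrier of 18.4 kcal/mol in a conductor-like polarizable continuum model of acetonitrile and one of 17.6 kcal/mol in the SMD (solvation model based on density) continuum model of acetonitrile, a shift of -0.8 kcal/mol with the change of model. Among the steps counted for the class, 148 in all, the shifts centre on a median of -0.4 kcal/mol, with eight of ten inside -0.7 kcal/mol to -0.1 kcal/mol; this step is one of the counted; it lies below that span. As for a further step of this class, its barrier in the conductor-like model of acetonitrile less 0.4 kcal/mol stands for the one in the SMD model of acetonitrile, the margin being 0.3 kcal/mol (so far does the span reach from its median); the margin is on the shift alone, not on how true either model is; more than half of the median shift is margin here (0.3 kcal/mol of 0.4 kcal/mol): the direction carries to a further step, the size much less so. On the present step 18.4 kcal/mol less 0.4 kcal/mol comes out at 18.0 kcal/mol; the barrier computed in the SMD model of acetonitrile is 17.6 kcal/mol; the two lie 0.4 kcal/mol apart, outside the margin; the barrier in the conductor-like model of acetonitrile, left as it is, lies 0.8 kcal/mol from the value computed in the SMD model of acetonitrile.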